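`N(C1CCOCC1)c1c(c[n:4]c2[nH]ncc21)C(OCC)=O.[CH2:1](C=C)[Br:5]`

The bonds at stake are N4-C1 and C1-Br5, both labelled in the reaction as drawn: `N(C1CCOCC1)c1c(c[n:4]c2[nH]ncc21)C(OCC)=O.[CH2:1](C=C)[Br:5]>>C=C[CH2:1][n+:4]1c2[nH]ncc2c(NC2CCOCC2)c(C(OCC)=O)c1.[Br-:5]`. N4-C1 forms and C1-Br5 breaks. The drawing shows a displacement of halide from an alkyl halide by a pyridine-type nitrogen.

In the substrate, N4 belongs to a six-membered ring that also carries an ethyl ester group and a secondary amine bearing an oxane ring. Fused to that ring is a five-membered ring with two nitrogens, one of which carries a hydrogen. C1 is the methylene carbon of the allyl bromide, bonded to Br5 and to the vinyl group. Both reactants are uncharged. The products are a cation with the formal positive charge on N4, and bromide.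

How high is the saddle point between these two sides? Does one number describe it, or do several, according to the kind of energy and the zero of the count?

To begin with a number, gas-phase electronic energy is meant, counted from the isolated molecules, except where stated. Coordinates and energies come from the neural network potential OrbMol v2. The computation finds a 26.2 kcal/mol barrier in electronic energy above the isolated molecules for this saddle point. The barrier belongs to one starting conformer.

What does a change in the kind of energy do to that number? The free energy here treats low modes after Grimme: the entropy of each vibration lies between that of a harmonic oscillator and that of a free rotor, the softer the vibration the closer to the rotor, while zero-point energy and enthalpy stay harmonic. The barrier measured from the separate molecules climbs by 13.8 kcal/mol when free energy (low modes after Grimme, 1 atm and 298 K) is used instead of electronic energy. The same saddle point then presents a 40.0 kcal/mol barrier in free energy above the separated molecules.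

Two partners also offer two zeros. How far apart do they lie? Counting from the two partners' complex instead of the isolated molecules puts 3.5 kcal/mol on the electronic barrier. The saddle point accordingly shows a 29.7 kcal/mol barrier in electronic energy above the partners' complex. Its counterpart in the other kind of energy is a 31.9 kcal/mol barrier in free energy above the complex of both partners. The potential imitates ωB97M-V with def2-TZVPD.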